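The bonds at issue in `Cc1ccc(/[C:4](=[N:3]\C)[N:8]=[N+:1]=[N-:7])cc1>>Cc1ccc(-[c:4]2[n:3](C)[n:7][n:1][n:8]2)cc1` are N3-N7, C4-N8, N3-C4 and N1-N7. The step drawn here, read from left to right, is an azide-tetrazole ring closure. The reactant, `C/[N:3]=[C:4](/[N:8]=[N+:1]=[N-:7])c1ccc(C)cc1`, is an open-chain imidoyl azide, and the product, `Cc1ccc(-[c:4]2[n:8][n:1][n:7][n:3]2C)cc1`, is a tetrazole; the two are isomers, and the step involves no second molecule. The reacting atoms form an unbranched chain in the reactant, running N3, C4, N8, N1, N7. N3 is doubly bonded to C4, and C4 is singly bonded to N8. N8 is doubly bonded to N1, and N1 is doubly bonded to N7. The azide unit consists of N8, N1 and N7, with a formal positive charge on its central atom N1 and a formal negative charge on its terminal atom N7. N7 has N1 as its sole neighbour, while N3 has two neighbours, C4 and the carbon of a methyl group. N3 and N7 are the two ends of the chain. The one new connection joins them: N3-N7 forms and closes the ring. The ring of the product holds five atoms, C4, N3, N7, N1 and N8, and every link of the chain remains in it, so no connection of the reactant is broken. The formal charges on N1 and N7 are absent from the product as drawn. In an alternating form of the drawn ring, N3-C4 and N8-N1 drop to single bonds and C4-N8 rises to a double bond. N1-N7 belongs to the azide unit in the reactant and to the ring in the product. As for substituents, C4 carries a para-tolyl group in both structures, and N3 carries the methyl group in both. As drawn in the reactant, that methyl group stands trans to the azide unit across the N3-C4 double bond and cis to the para-tolyl group. In the product, the methyl and para-tolyl groups sit on the adjacent ring atoms N3 and C4. N8, N1 and N7 carry no substituent, and none of the five chain atoms bears a hydrogen. A bond's progress is the share made of its change in Wiberg bond order from end to end of the path; the energies, electronic, in the gas phase, at B3LYP-D3(BJ)/def2-SVP, count from the minimum at the reactant end of the path. The step has a barrier of 13.0 kcal/mol and a reaction energy of -18.2 kcal/mol. The saddle point in numbers: N3-N7 2.20 Å (bond order 0.32). At the saddle point the forming bond has come 23% of its way; its class, 382 steps computed alike, has a median of 36%, with eight of ten from 23% to 39%: this step lies at the lower edge of that span, within a point of its end. Halved at the median of their reaction energies, +0.9 kcal/mol, these steps show a median of 25% at the saddle points of the half with the lower reaction energies and of 38% in the other half: in this class the bonds have come less far at the saddle points of the steps with the lower reaction energies; this step is of the half with the lower reaction energies. Three classes, computed alike and ordered by their median reaction energies, each with that median and, behind it, the median of how far the bonds have come at its saddle points: an allylboration of an aldehyde, 67 steps: -36.4 kcal/mol, 38%; a 6 pi electrocyclic ring closure, 174 steps: -22.7 kcal/mol, 40%; this step's class, 382 steps: +0.9 kcal/mol, 36%. Within 13 points of the median of this step's class: there lie eight of ten or more of its steps, and so much a next step of the class has to allow for; less far the lower that next step's reaction energy. At the more reliable ωB97M-V/def2-TZVP the median reaction energy for this step's class would be about -5 kcal/mol in place of +0.9 kcal/mol, so over half of the steps counted for it are downhill, not uphill.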